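`[BH3-:9][NH3+:6].C[C:4](C)=[N:5]c1c(F)c(F)c(F)c(F)c1F>>[BH2:9][NH2:6].C[CH:4](C)[NH:5]c1c(F)c(F)c(F)c(F)c1F`

`[BH3-:9][NH3+:6].C[C:4](C)=[N:5]c1cc(F)cc(F)c1>>[BH2:9][NH2:6].C[CH:4](C)[NH:5]c1cc(F)cc(F)c1`

Taken from left to right as drawn, the one reaction is a transfer of two hydrogens from an amine borane to an imine and so is the other.

One thing separates the two structures: the aryl group on N5. The pentafluorophenyl member has fluorine on all five free ring carbons; the 3,5-difluorophenyl member has fluorine on the two ring carbons meta to N5 and hydrogen on the two ortho carbons and the para carbon.

Each left-hand side holds two molecules. One is the same amine borane in both members, with a formal minus charge on B9, a formal plus charge on N6 and a B9-N6 bond; H9 stands on B9 and H6 on N6. The other is the imine, with a C4-N5 double bond, two methyl groups on C4 and the aryl group on N5.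

Each right-hand side also holds two molecules: an uncharged species with B9 bonded to N6 and two hydrogens on each of these atoms, and a secondary amine in which C4 carries the former H9 and N5 carries the former H6.

The bond changes are the same for both members. Two bonds form, H6-N5 and H9-C4. Two bonds break, H6-N6 and B9-H9. C4-N5 drops to a single bond.

The aryl group stands on N5 on both sides, directly on an atom whose bonds change. The ring positions that differ between the members lie further off, on both sides.

Only the kind of energy changes; level and medium stay B3LYP-D3(BJ)/def2-SVP and the gas phase; reactants and products keep the structures optimised at B3LYP-D3(BJ)/def2-SVP, where their harmonic frequencies are computed as well; lower means more negative or less positive, and a lower member is named only where the two differ by more than 1.0 kcal/mol; a reaction energy is, for both members, the difference between the separate, relaxed molecules of the two sides, left-hand side subtracted from right-hand side; each free energy is that of ideal gases at 1 atm and 298.15 K.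

In electronic energy the pentafluorophenyl member shows a reaction energy of -28.9 kcal/mol, the 3,5-difluorophenyl member one of -30.0 kcal/mol; the difference comes to 1.1 kcal/mol, and the lower value belongs to the 3,5-difluorophenyl member.

In free energy, -27.2 kcal/mol is computed as the reaction energy of the pentafluorophenyl member, -27.0 kcal/mol as that of the 3,5-difluorophenyl member; the two differ by 0.2 kcal/mol: too close to call.

On paper, the 3,5-difluorophenyl member's reaction forwards and the pentafluorophenyl member's backwards add up to an exchange, whose energy is the 3,5-difluorophenyl member's reaction energy less the pentafluorophenyl member's.

As the kind of energy changes, the pentafluorophenyl member's reaction energy shifts by +1.7 kcal/mol, the 3,5-difluorophenyl member's by +3.0 kcal/mol; with its sign, the difference is -1.1 kcal/mol before and +0.2 kcal/mol after the change, 1.3 kcal/mol apart.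

Within the class (151 counted pairs from 125 reactions), the median sizes are 2.0 kcal/mol for the shift of a reaction energy and 0.4 kcal/mol for the change of a difference; in eight pairs out of ten the change stays at 0.8 kcal/mol or less; of 95 pairs with a lower member in electronic energy, that member is still the lower in free energy in 83, the other one in none, and the call is too close in 12; this pair was itself counted.

For a pair of the class that was not counted, estimate the difference in free energy by the one in electronic energy; eight times out of ten the two lie within 0.8 kcal/mol; of the 95 ranked pairs the ranking survives in 83; single reaction energies are shifted at least twice as much, 2.0 kcal/mol against 0.4 kcal/mol in the median; whether the harmonic treatment is right in itself, these counts do not say.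

Carried over unchanged, this pair's difference would be off by 1.3 kcal/mol, outside the 0.8 kcal/mol allowed; the 3,5-difluorophenyl member lies lower in electronic energy, while in free energy no lower member can be named.

How often such an estimate holds was counted on some computed cases of the class; for further cases it may hold less often.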